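Notes to self on one step: `COC(OC)[C:4]#[N+:5][S-:6].FC(F)(F)[C:2]#[CH:1]>>COC(OC)[c:4]1[n:5][s:6][cH:1][c:2]1C(F)(F)F`.

The forecaster pictured a linear dipole with its negative end on sulfur. It reasoned that the trifluoromethyl group on C2 should polarize the triple bond and lower its energy.

As drawn, from left to right, this step is a 1,3-dipolar cycloaddition of a nitrile sulfide to an alkyne. Partner A is `COC([C:4]#[N+:5][S-:6])OC`, which bears C4, N5 and S6, and partner B is `[CH:1]#[C:2]C(F)(F)F`, which bears C1 and C2.

Reading the drawing: C4 carries the dimethoxymethyl group, N5 sits between C4 and S6, and C1 is the alkyne end that bears hydrogen. Two bonds form, C4-C2 and S6-C1. The drawn product has a five-membered ring with nitrogen and sulfur side by side. In that product the dimethoxymethyl group and the trifluoromethyl group sit on neighbouring ring carbons. The two methoxy groups and the three fluorines stay where they are drawn.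

The forecaster reasoned that closing this ring should release a great deal of energy. It reasoned that the transition state should therefore come early with both forming bonds still long. The forecaster reasoned that the size of sulfur should keep S6-C1 numerically longer than C4-C2 at that point. The forecaster judged that a reactive dipole, an activated alkyne and a stable ring product should keep the barrier from the complex low.

Now the calculation. What follows is electronic energy at ωB97M-V/def2-TZVP on geometries from B3LYP-D3(BJ)/def2-SVP in the gas phase wherever nothing else is named, with each barrier counted from the complex of the two partners.

How high is the climb? The calculation gives a 12.5 kcal/mol barrier in electronic energy above the complex of the two partners at ωB97M-V/def2-TZVP//B3LYP-D3(BJ)/def2-SVP in the gas phase. The blind forecast of 11.0 kcal/mol for the barrier in electronic energy above the complex of the two partners at ωB97M-V/def2-TZVP//B3LYP-D3(BJ)/def2-SVP in the gas phase was 1.5 kcal/mol too low, which counts as a hit. The whole step comes with a -88.2 kcal/mol reaction energy in electronic energy between the minima at the two ends of the path at ωB97M-V/def2-TZVP//B3LYP-D3(BJ)/def2-SVP in the gas phase.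

What does reaching the saddle point cost, and what comes back? On the cost side, the electronic distortion energy of partner A at B3LYP-D3(BJ)/def2-SVP in the gas phase, 9.5 kcal/mol, and that of partner B, 8.9 kcal/mol, are about the same. On the other side stands an electronic interaction energy of -18.4 kcal/mol between the two distorted partners at the transition state at B3LYP-D3(BJ)/def2-SVP in the gas phase. For the frontier orbitals of the two partners, the gap from the HOMO of partner B to the LUMO of partner A at B3LYP-D3(BJ)/def2-SVP, 8.3 eV, is larger than the gap from the HOMO of partner A to the LUMO of partner B at B3LYP-D3(BJ)/def2-SVP, 5.7 eV.

What kind of motion crosses the saddle point? The optimised structure has a single imaginary frequency of 297i cm-1, and C4-C2 makes up 70% of the stretching of the two forming bonds in the imaginary mode. S6-C1 makes up 30% of the stretching of the two forming bonds in the imaginary mode. The path runs in one stage.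

Next, the two contacts themselves, beginning with the carbon end. The computed structure has C4-C2 at 2.40 Å at the transition state. The forecast of 2.30 Å for C4-C2 was 0.10 Å too short, which counts as a hit. Now the sulfur end, where the saddle point has S6-C1 at 2.70 Å. The forecast of 2.45 Å for S6-C1 was 0.25 Å too short. For scale, the path ends with C4-C2 at 1.44 Å at the product end of the path and S6-C1 at 1.72 Å.

Last question for these notes: how far have the bonds come? The charges are IAO charges and the bond orders are of Wiberg's kind, in the IAO basis, at B3LYP-D3(BJ)/def2-SVP. The bond order of C4-C2 at the transition state, 0.19, and that of S6-C1, 0.24, are about the same. The multiple bonds of the two partners come in with a bond order of 2.25 for C4-N5 at the transition state and a bond order of 2.61 for C2-C1. In terms of progress, C4-C2 has made 16% of its change in bond order, and S6-C1 has made 19% of its change in bond order. The two forming bonds have made 17% of their change in bond order on average. S6-C1 and C4-C2 are about equally far along at the transition state, with a synchronicity of 0.92 at the transition state. The blind forecast that the transition state would be early holds: the saddle point is early.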